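Both reactions bring a butadiene and nitrosomethane into a ring. In the chloro member the diene is `C=CC(=C)Cl`, in the trifluoromethyl member it is `C=CC(=C)C(F)(F)F`, and the partner in both is `CN=O`. The whole labelled change for the chloro case is `Cl[C:2]([CH:6]=[CH2:7])=[CH2:1].C[N:8]=[O:4]>>C[N:8]1[CH2:1][C:2](Cl)=[CH:6][CH2:7][O:4]1`. Two bonds form, C1-N8 and C7-O4. The reacting atoms make a ring of six atoms at the transition state, which is endo in both members.

Where does the varied group sit? It stands on C2. This atom gets no new partner of its own. It is joined to C1, the methylene end that bonds to nitrogen, and to C6. The other end of the diene, C7, is two atoms further along the chain. The nitrogen carries a methyl group in both members.

What would one expect from the drawings alone? The forecaster reasoned that the nitroso group would take up electron density from the diene. It reasoned that a diene with more density to give should react over the lower barrier. The chlorine atom was expected to pull density away through the bond and to give some back from its lone pairs. The trifluoromethyl group was expected to pull only, and it was thought to lie closer to the incoming nitrogen end as well. The forecaster concluded that the chloro member would have the lower barrier, by a gap that it also guessed.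

On the energies, what follows is electronic energy at ωB97M-V/def2-TZVP on geometries from B3LYP-D3(BJ)/def2-SVP in the gas phase wherever nothing else is named, with each barrier counted from the separated molecules. As to which member lies where, the blind forecast that the chloro member would have the lower barrier does not hold: the barrier in electronic energy above the separated molecules at ωB97M-V/def2-TZVP//B3LYP-D3(BJ)/def2-SVP in the gas phase for the chloro member, 12.4 kcal/mol, is higher than that for the trifluoromethyl member, 10.2 kcal/mol. The blind forecast of 2.5 kcal/mol for the gap by which the chloro member would lie below the other, both barriers taken in electronic energy above the separated molecules at ωB97M-V/def2-TZVP//B3LYP-D3(BJ)/def2-SVP in the gas phase, came out 4.7 kcal/mol too large. From one member to the other, the barrier in electronic energy above the separated molecules at ωB97M-V/def2-TZVP//B3LYP-D3(BJ)/def2-SVP in the gas phase of the trifluoromethyl member lies 2.2 kcal/mol below that of the chloro member.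

How far have the bonds come at each saddle point? For the terms, by bond order is meant the Wiberg bond order in the IAO basis, by charge the IAO charge, at B3LYP-D3(BJ)/def2-SVP. The group stands next to C1. The bond to ask about is C1-N8, set against C7-O4. In the calculation, at the transition state of the chloro member, C7-O4 is less advanced than C1-N8, and at the transition state of the trifluoromethyl member, C1-N8 is further along than C7-O4. On the position along the path, the transition state is early in both members.

What stays alike across the pair? The optimised structures show that the two members are about the same in the mean share of their change in bond order that the two forming bonds have made, the charge on C7, the charge on N8 and the synchronicity, all at the transition state.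

Which reacting atom carries a different charge? At the oxygen end, the charge on O4 at the transition state of the chloro member, -0.32 e, is more negative than that at the transition state of the trifluoromethyl member, -0.29 e. The carbon next to the varied group appears as C1 with a charge of -0.21 e at the transition state of the chloro member and as C1 with a charge of -0.19 e at the transition state of the trifluoromethyl member.

Where does each step end? For the products, the reaction energy in electronic energy between the separate, relaxed molecules of the two sides at ωB97M-V/def2-TZVP//B3LYP-D3(BJ)/def2-SVP in the gas phase for the chloro member, -35.9 kcal/mol, is higher than that for the trifluoromethyl member, -38.2 kcal/mol.

What remains is the pair of barriers at the level of the geometries themselves: the barrier in electronic energy above the separated molecules at B3LYP-D3(BJ)/def2-SVP in the gas phase for the chloro member, 2.7 kcal/mol, is higher than that for the trifluoromethyl member, 0.8 kcal/mol.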